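In `Cl[C:4]#[N+:7][O-:6].C1C[C:8](=[O:9])C1>>Cl[C:4]1=[N:7][O:6][C:8]2(CCC2)[O:9]1`, two bonds have to be made, C4-O9 and O6-C8. As drawn, from left to right, this step is a 1,3-dipolar cycloaddition of a nitrile oxide to a carbonyl group. The nitrile oxide `[O-:6][N+:7]#[C:4]Cl` carries chlorine on C4, and C4 is triple-bonded to N7. N7 bears a formal positive charge and is joined to O6, which bears a formal negative charge. The ketone `[O:9]=[C:8]1CCC1` is cyclobutanone, a four-membered carbon ring in which C8 is double-bonded to O9. In the product `Cl[C:4]1=[N:7][O:6][C:8]2(CCC2)[O:9]1`, C4, N7, O6, C8 and O9 make up a five-membered ring. C4 there holds chlorine, O9 and a double bond to N7, and O9-C8 drops to a single bond. C8 is a spiro atom, shared by the five-membered ring and the four-membered ring. N7 and O6 carry no formal charge in the product. A solvent model enters by single points alone, on the geometries optimised in the gas phase; the zero of every barrier is the separated molecules; barriers are told in electronic energy, at B3LYP-D3(BJ)/def2-SVP. The barrier of this step is 8.4 kcal/mol in the gas phase, 12.2 kcal/mol in a conductor-like polarizable continuum model of acetonitrile, a shift of +3.8 kcal/mol with the change of medium. With 72 steps of this class counted, the same change of medium shifts the barrier by +2.8 kcal/mol in the median, and by +2.3 kcal/mol to +3.5 kcal/mol in eight of ten; this step belongs to those counted and lies above that span. With a further step of the class in view, the barrier in the gas phase plus 2.8 kcal/mol serves as the estimate of the one in the conductor-like model of acetonitrile; the margin on that is 0.7 kcal/mol, the farthest that the span runs from its median; the margin is as wide as the shift scatters in the class and says nothing of a model's accuracy. On the present step 8.4 kcal/mol plus 2.8 kcal/mol comes out at 11.2 kcal/mol, and the calculation in the conductor-like model of acetonitrile has 12.2 kcal/mol; the two lie 1.0 kcal/mol apart, outside the margin; without the 2.8 kcal/mol of the rule the gap is 3.8 kcal/mol.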